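Start with what is drawn. The first molecule, `O[C:9](O)=[O:1]`, has its carbon C9 bearing two hydroxyl groups and a double bond to O1. The second, `C=[CH:3][OH:4]`, has C3 bearing the hydroxyl oxygen O4, and next to C3 sits the methylene end of a carbon-carbon double bond. The reaction as drawn is `O[C:9](O)=[O:1].C=[CH:3][OH:4]>>C=[CH:3][O:1][C:9](O)(O)[OH:4]`. Every atom of the two molecules ends up in one molecule. C9-O4 and O1-C3 form, C3-O4 breaks, and C9-O1 drops to a single bond. So C3 swaps one oxygen for another: O4 leaves it and O1 arrives. O4 keeps its hydrogen and now sits on C9, which ends up with four oxygens. The two other hydroxyl groups on C9 appear unchanged on the right-hand side, and the double bond next to C3 stays, so a vinyl group now hangs on O1. The reacting atoms C3, O4, C9 and O1 form a ring of four atoms at the transition state.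

Before any numbers, here is what a forecaster expected from these drawings. The forecaster reasoned that a ring of four atoms would be poorly aligned for orbital overlap. It reasoned that the vinylic C3-O4 bond should resist cleavage because of conjugation between the oxygen lone pair and the double bond. Both points were expected to push the barrier up. The forecaster argued that trading the carbonyl group for a carbon with four oxygens would be uphill, so the transition state should be late and product-like. It pictured O4 adding to C9 as the easiest motion, which would leave negative character on O1. The forecaster expected O1 to reach for C3 next while C3-O4 stayed intact, and only then should C3-O4 lengthen and break. O1-C3 was therefore expected to change before C3-O4. The path should then run in two stages, an addition followed by a rupture.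

Three questions go to the calculation: where is the top of the climb, how high is it, and do the bonds change together or one after the other? What follows is electronic energy at B3LYP-D3(BJ)/def2-SVP in the gas phase wherever nothing else is named, with each barrier counted from the complex of the two partners. Throughout, bond orders are Wiberg bond orders in the IAO basis and charges are IAO charges.

Where on the path does the top of the climb lie? The transition state comes at 53% of the stretch of the path in which the bonds change. The bonds to look at there are the two that form and the one that breaks. In the calculation, 53% into the stretch of the path in which the bonds change, the electronic energy at B3LYP-D3(BJ)/def2-SVP in the gas phase stands at 76.5 kcal/mol above the complex of the two partners; C9-O4 is 1.63 Å long (bond order 0.59), O1-C3 is 1.77 Å long (0.49), C3-O4 is 1.70 Å long (0.57). The blind forecast that the transition state would be late does not hold: judged by how far the bond changes have come, the transition state is central.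

How high is that top? The climb comes out as a barrier in electronic energy above the complex of the two partners at B3LYP-D3(BJ)/def2-SVP in the gas phase that comes to 76.5 kcal/mol. Beside it stands a barrier in electronic energy above the complex of the two partners at ωB97M-V/def2-TZVP//B3LYP-D3(BJ)/def2-SVP in the gas phase that comes to 74.1 kcal/mol. On the height of the climb, the blind forecast of 55.0 kcal/mol for the barrier in electronic energy above the complex of the two partners at B3LYP-D3(BJ)/def2-SVP in the gas phase was 21.5 kcal/mol too low.

Do the bonds move together or one after the other? Each bond has its own mark on the path. C9-O4 reaches half of its change at 46% of the stretch of the path in which the bonds change. O1-C3 reaches half of its change at 55% of that stretch, and C3-O4 reaches half of its change at 54% of that stretch. Concerning the sequence, the blind forecast that O1-C3 would change before C3-O4 along the path does not hold: along the path C3-O4 and O1-C3 change together. The forecast that the path would run in two stages does not hold: along the path the bonds change in one stage.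

On the other side of the top, the bond to watch is C3-O4. There, 96% into the stretch of the path in which the bonds change, the electronic energy at B3LYP-D3(BJ)/def2-SVP in the gas phase stands at 31.1 kcal/mol above the complex of the two partners; C9-O4 is 1.40 Å long (bond order 0.93), O1-C3 is 1.43 Å long (0.95), C3-O4 is 2.17 Å long (0.05). The point at 96% of that stretch is not the path's end: its energy stands 18.5 kcal/mol above the minimum at the product end of the path. The calculation gives a reaction energy of 12.6 kcal/mol in electronic energy between the minima at the two ends of the path at B3LYP-D3(BJ)/def2-SVP in the gas phase.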